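`CCC[C:9](=O)[O:6]/[CH:8]=[CH:2]\[CH:3]=[N:1]\C>>CCC[C:9](=O)[N:1](C)/[CH:3]=[CH:2]\[CH:8]=[O:6]`

`C[Si](C)(C)C[C:9](=O)[O:6]/[CH:8]=[CH:2]\[CH:3]=[N:1]\C>>C[Si](C)(C)C[C:9](=O)[N:1](C)/[CH:3]=[CH:2]\[CH:8]=[O:6]`

Read from left to right, both reactions drawn here are of one class: each is a 1,5-shift of an acyl group from oxygen to nitrogen.

One thing differs between the two drawings: the group on C9. The propyl member has a three-carbon chain there. The (trimethylsilyl)methyl member has a methylene carbon bonded to C9, and that carbon carries a silicon atom with three methyl groups. Either way the group sits directly on C9, an atom with one bond forming and one bond breaking.

Now the molecule, for both members. Each reactant is an enol ester: C9 is a carbonyl carbon bonded to O6. O6 sits on C8, C8 is double-bonded to C2, C2 is bonded to C3, and C3 is double-bonded to N1, an imine nitrogen with a methyl group on it. The chain from O6 to N1 has five atoms.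

N1-C9 forms and O6-C9 breaks. C3-C2 rises to a double bond and C8-O6 rises to a double bond. N1-C3 drops to a single bond and C2-C8 drops to a single bond.

Each product is an amide: N1 carries C9, its methyl group and C3. C8 and O6 are now an aldehyde, and the varied group is still on C9.

A gap is called only where it is larger than 1.0 kcal/mol; the barriers are given at B3LYP-D3(BJ)/def2-SVP, in the gas phase, all of them; a barrier means, for both members, the height above the reactant at its lowest located minimum; no structure is optimised anew for the other kind of energy: geometries and harmonic frequencies are those of B3LYP-D3(BJ)/def2-SVP; for the free energies every molecule counts as an ideal gas at 1 atm and 298.15 K.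

The propyl member's barrier stands at 12.8 kcal/mol and the (trimethylsilyl)methyl member's at 13.7 kcal/mol in electronic energy; at 0.9 kcal/mol apart the two are too close to call.

In free energy the barrier is 14.8 kcal/mol for the propyl member and 15.9 kcal/mol for the (trimethylsilyl)methyl member, a gap of 1.1 kcal/mol with the propyl member as the lower.

With the change of the kind of energy the propyl member's barrier moves by +2.0 kcal/mol and the (trimethylsilyl)methyl member's by +2.2 kcal/mol: the gap (the (trimethylsilyl)methyl member's barrier less the propyl member's) goes from +0.9 kcal/mol to +1.1 kcal/mol and so moves by 0.2 kcal/mol.

With 171 pairs of 150 reactions of this class counted, the same change of the kind of energy moves a barrier by 2.2 kcal/mol in the median and a pair's gap by 0.4 kcal/mol, sizes without sign; eight of ten gaps move by 1.0 kcal/mol or less; of the 103 pairs whose gap is called in electronic energy, the order in free energy is the same in 92, the reverse in none and too close to call in 11; this pair is among those counted.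

If a further pair of this class is in question, carry the gap over from electronic energy to free energy unchanged and allow 1.0 kcal/mol, which covers eight cases of ten; against a gap's 0.4 kcal/mol, a barrier's own median move is 2.2 kcal/mol: twice as much or more; these numbers are on the change of the kind of energy alone, not on how true the harmonic treatment is.

The gap of this pair moves by 0.2 kcal/mol, which lies within the 1.0 kcal/mol that covers eight cases of ten; the order of the two is too close to call in electronic energy and called in free energy, with the propyl member the lower.

How often such an estimate holds was counted on some computed cases of the class; for further cases it may hold less often.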